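Bonds to make and break in `C=[CH:2][CH:3]=O.N/[CH:7]=[CH:6]\N>>C=[CH:2][CH:7](N)[CH:6](N)[CH:3]=O`: C6-C3 and C7-C2 have to form, and C3-C2 has to break. Two carbon-carbon bonds form, a carbon-carbon bond breaks and a carbon-carbon double bond becomes a single bond: this step and the other members of its class, steps that start from two molecules, taken from a public data set and computed anew, share this pattern of bonds. Membership goes by the changing bonds and by which of them share an atom, not by what else the molecules bear; the largest member has 10 non-hydrogen atoms.

Partners, for my own reference. The left molecule is propenal, a chain of three carbons: an unlabelled methylene end doubly bonded to C2, C2 singly bonded to C3, and C3 as the aldehyde carbon, with one hydrogen and a double bond to oxygen. C2 carries one hydrogen as well. The right molecule is a two-carbon alkene with C6 doubly bonded to C7; each of these carbons has one amino group and one hydrogen, and the two amino groups are cis across the double bond. Two reacting atoms come from each molecule.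

The changes: the single bond C3-C2 breaks, C6-C3 forms, C7-C2 forms, and C6-C7 drops to a single bond. At the saddle point the reacting atoms make a ring of four atoms, running C2, C3, C6, C7. The product is an open chain with the pair C6 and C7 between the old propenal halves: C3 now bears C6, C2 now bears C7, and C6 and C7 each bear an amino group, a hydrogen and one another.

One level throughout, B3LYP-D3(BJ)/def2-SVP, geometries and harmonic frequencies included; 298.15 K, ideal gases at 1 atm each; in this class two molecules meet at the saddle point; each barrier is taken from the separated molecules. Zero-point energy, thermal enthalpy and entropy all change on the way up; the first two changes, and minus the temperature times the third, make the electronic barrier a free energy of activation. In electronic energy the barrier is 46.1 kcal/mol, in free energy 59.8 kcal/mol: this step's correction comes to +13.7 kcal/mol. By itself the entropy term is +13.7 kcal/mol: two molecules that moved freely are one unit at the saddle point, and that motion is now vibration. 186 steps counted for the class: a median correction of +13.8 kcal/mol, four in five between +12.2 kcal/mol and +15.2 kcal/mol; this step's correction lies inside that range. With only the electronic barrier of a further step in hand: add 13.8 kcal/mol, keep 1.6 kcal/mol as margin; at least four of five counted steps lay inside. The rule's answer for this step is 59.9 kcal/mol, the calculated barrier 59.8 kcal/mol; they part by 0.1 kcal/mol: inside the margin.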